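What did the forecaster have in hand, and what was missing? It had the drawn structures, the list of bonds that change, and the name of the method. It had no energy, no optimised geometry, no bond order. The reactant is `C[C:8]1(C)[C:6](=O)[NH:1][CH:3]1O`, a four-membered lactam ring made of N1, C3, C8 and C6. C3 carries a hydroxyl group, C8 carries two methyl groups, and C6 is the carbonyl carbon. The products are the enol `C[C:8](C)=[CH:3]O` and isocyanic acid, `[NH:1]=[C:6]=O`. To get there, C8-C6 breaks and C3-N1 breaks, while C8-C3 rises to a double bond and N1-C6 rises to a double bond.

From that alone the forecaster reasoned that the two breaking bonds should part very unevenly. It reasoned that the oxygen lone pair on the hydroxyl group could support positive character on C3 as its bond to nitrogen stretches. In the forecaster's view the nitrogen, sitting next to the carbonyl group, could carry the negative charge left to it. C3-N1 was therefore expected to be the long bond at the saddle point. The forecaster thought that C8-C6 would stretch only mildly, and that the two methyl groups would help it only a little. For the height of the climb, the forecaster argued that a four-membered ring opening of this kind should cost a great deal. The forecaster judged that one bond would be almost gone while the other was still largely in place, and that the products would lie above the reactant. The forecaster concluded that the saddle point should lie beyond the midpoint of the path.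

What has to be known first? Where the two bonds start. The optimised reactant has C8-C6 measuring 1.55 Å at the reactant end of the path and C3-N1 measuring 1.46 Å. How long is the carbon-carbon bond at the top of the path? There the calculation finds C8-C6 measuring 1.75 Å at the transition state. The forecast of 1.85 Å for C8-C6 was 0.10 Å too long, which counts as a hit. And the bond from C3 to nitrogen? The same structure shows C3-N1 measuring 2.42 Å. On this second distance, the forecast of 2.25 Å for C3-N1 was 0.17 Å too short.

A length says how stretched a bond is; what remains of the bonding needs another measure, and that measure has to be defined: the charges are IAO charges and the bond orders are of Wiberg's kind, in the IAO basis, at B3LYP-D3(BJ)/def2-SVP. At the saddle point, the bond order of C3-N1 at the transition state, 0.12, is smaller than that of C8-C6, 0.60. How far has each bond travelled between its two end values? C3-N1 stands at 88% of its change in bond order at the transition state, whereas C8-C6 stands at 34% of its change in bond order. The two bonds that are to become double bonds stand at a bond order of 1.21 for C8-C3 and a bond order of 1.57 for N1-C6. Where does the charge go? The nitrogen carries -0.37 e on N1 at the reactant end of the path and -0.63 e on N1 at the transition state. The carbon with the hydroxyl group carries 0.19 e on C3 at the reactant end of the path and 0.26 e on C3 at the transition state. Is there a resting point between the two breakings? In the calculation the path has a single stage, and along the path C3-N1 changes before C8-C6. The saddle point itself has a single imaginary frequency of 377i cm-1.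

Where along the path does this structure sit? Averaging gives a first answer: the two breaking bonds have made 61% of their change in bond order on average at the transition state. The blind forecast that the transition state would be late holds: the saddle point is late.

That leaves the energies, and an energy means nothing until its convention is fixed: what follows is electronic energy at ωB97M-V/def2-TZVP on geometries from B3LYP-D3(BJ)/def2-SVP in the gas phase wherever nothing else is named, with each barrier counted from the minimum at the reactant end of the path. Where do the products lie? The computation returns a 10.1 kcal/mol reaction energy in electronic energy between the minima at the two ends of the path at ωB97M-V/def2-TZVP//B3LYP-D3(BJ)/def2-SVP in the gas phase. How high is the climb, and how does the answer depend on the functional? On the geometry's own method the result is a barrier of 41.2 kcal/mol in electronic energy above the minimum at the reactant end of the path at B3LYP-D3(BJ)/def2-SVP in the gas phase. A second functional yields a barrier of 44.0 kcal/mol in electronic energy above the minimum at the reactant end of the path at M06-2X/def2-TZVP//B3LYP-D3(BJ)/def2-SVP in the gas phase. The reference method of this text has a barrier of 44.5 kcal/mol in electronic energy above the minimum at the reactant end of the path at ωB97M-V/def2-TZVP//B3LYP-D3(BJ)/def2-SVP in the gas phase. Against that value, the blind forecast of 42.0 kcal/mol for the barrier in electronic energy above the minimum at the reactant end of the path at ωB97M-V/def2-TZVP//B3LYP-D3(BJ)/def2-SVP in the gas phase was 2.5 kcal/mol too low.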